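`C#[C:3][C@H:4](N)[C:6](=[O:9])[NH2:2]`

Three bonds have to change as drawn: N2-C3 forms, C4-C3 breaks, and C6-N2 breaks. The reactant is `C#[C:3][C@H:4](N)[C:6](=[O:9])[NH2:2]`, and the amide nitrogen N2 ends up on the alkyne carbon C3.

What is left when these bonds have changed? C3 and N2 leave as one molecule, `C#[C:3][NH2:2]`. The other fragment keeps C4, C6 and O9 and is drawn as `N[CH:4]=[C:6]=[O:9]`, in which C4-C6 rises to a double bond.

How are the reacting atoms arranged at the saddle point? N2, C3, C4 and C6 form a ring of four atoms there. O9 is attached to C6 and stands outside this ring.

Where were the structures found, and how are the energies counted? For all that comes next, the level is B3LYP-D3(BJ)/def2-SVP in the gas phase and the energies are given in electronic energy, unless something else is named; a barrier is counted from the minimum at the reactant end of the path. The saddle point and the minima on both sides were optimised there, and every other level is a single point on those structures.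

What does the dispersion term do to the barrier? The answer of the calculation is that at B3LYP-D3(BJ)/def2-SVP, in electronic energy, the D3(BJ) dispersion term moves the barrier, counted from the minimum at the reactant end of the path, by 0.7 kcal/mol, which counts as about the same.

What does the step to the next level do? Here in electronic energy in the gas phase, the change from B3LYP-D3(BJ)/def2-SVP to M06-2X/def2-TZVP//B3LYP-D3(BJ)/def2-SVP raises the barrier, counted from the minimum at the reactant end of the path, by 4.1 kcal/mol.

And the remaining level? For this one, in electronic energy in the gas phase, the change from B3LYP-D3(BJ)/def2-SVP to ωB97M-V/def2-TZVP//B3LYP-D3(BJ)/def2-SVP raises the barrier, counted from the minimum at the reactant end of the path, by 3.9 kcal/mol.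

How high is the barrier itself at each level? With the levels set side by side, the barrier in electronic energy above the minimum at the reactant end of the path in the gas phase, always with the saddle point and the minima on both sides as optimised at B3LYP-D3(BJ)/def2-SVP, comes to 88.4 kcal/mol at B3LYP-D3(BJ)/def2-SVP, 89.0 kcal/mol at B3LYP/def2-SVP, 92.5 kcal/mol at M06-2X/def2-TZVP and 92.2 kcal/mol at ωB97M-V/def2-TZVP.

How do the two ends of the path compare in energy? At the geometry's own level the calculation finds a reaction energy in electronic energy between the minima at the two ends of the path at B3LYP-D3(BJ)/def2-SVP in the gas phase that comes to 42.9 kcal/mol. With the dispersion term left out, there is a reaction energy in electronic energy between the minima at the two ends of the path at B3LYP/def2-SVP//B3LYP-D3(BJ)/def2-SVP in the gas phase that comes to 41.5 kcal/mol. The third level yields a reaction energy in electronic energy between the minima at the two ends of the path at M06-2X/def2-TZVP//B3LYP-D3(BJ)/def2-SVP in the gas phase that comes to 44.2 kcal/mol. The fourth level comes with a reaction energy in electronic energy between the minima at the two ends of the path at ωB97M-V/def2-TZVP//B3LYP-D3(BJ)/def2-SVP in the gas phase that comes to 45.1 kcal/mol.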